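Which bonds are made and broken in the step `N[C:1]1=[N:4]C[CH:6]=[C:2]1N>>N[C:1]1=[C:2](N)[CH:6]2C[N:4]12`, and what is its barrier?

The steps of its class are taken from two public data sets and computed anew: those in which the same pattern of bonds between the same elements forms, breaks and changes in order.

C6-N4 has to be made, C2-C6 drops to a single bond, C1-N4 drops to a single bond, and C1-C2 rises to a double bond. All four bonds lie within one molecule: the step is an isomerisation of a neutral compound, with the same atoms on both sides and no partner. Every pair of atoms joined in the reactant stays joined in the product, and no bond is broken outright.

The reactant is a five-membered ring of four carbons and one nitrogen. Read round the ring, N4 is doubly bonded to C1, C1 singly to C2, C2 doubly to C6, and C6 singly to an unlabelled methylene carbon, which closes the ring back to N4. C1 bears an amino group and C2 bears a second amino group. C6 bears one hydrogen. N4 bears no hydrogen and no group outside the ring. N4 and C6 are the two neighbours of the methylene carbon, so the new bond spans that carbon.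

The product holds the same five ring atoms as a fused pair of rings sharing C6-N4: a three-membered ring of N4, C6 and the methylene carbon, and a four-membered ring of N4, C1, C2 and C6. N4 now bears three single bonds, to C1, C6 and the methylene carbon. C6 bears its hydrogen and single bonds to C2, N4 and the methylene carbon. C1 and C2 keep their amino groups and share the double bond of the four-membered ring.

Both barriers are electronic energies in the gas phase, counted from the minimum at the reactant end of the path, on geometries from B3LYP-D3(BJ)/def2-SVP.

From M06-2X/def2-TZVP to ωB97M-V/def2-TZVP this step's barrier goes from 85.3 kcal/mol to 84.8 kcal/mol: by -0.5 kcal/mol.

For that change the class's median is -1.6 kcal/mol over 261 steps computed alike; eight of ten lie between -2.2 kcal/mol and -1.2 kcal/mol; this step lies over the upper end of that span.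

The barrier at M06-2X/def2-TZVP with the class's median added came within 0.6 kcal/mol of the barrier at ωB97M-V/def2-TZVP in eight of ten or more of these steps: allow for as much on a next step of the class.

For this step the sum did not come within the allowance: 83.7 kcal/mol, 1.1 kcal/mol from its barrier at ωB97M-V/def2-TZVP; with nothing added the two barriers lie 0.5 kcal/mol apart; this step is itself among the 261 steps counted.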